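Which bonds change in this step, and what sits at the atoms that react?

The bonds to make and break join named atoms in `C[S@:9](=[O:1])[CH:6]1CC(C#N)(C#N)[CH2:4]1>>C[S:9][OH:1].N#CC1(C#N)C[CH:6]=[CH:4]1`.

As drawn, from left to right, this step is a sulfoxide syn elimination.

Let us take them one at a time. H4-O1 forms: the hydrogen H4 passes from C4 to the oxygen O1, and H4-C4 breaks. C6-S9 breaks as well, and that takes the sulfur off the ring. C4-C6 rises to a double bond. The sulfur-oxygen bond is drawn double on the left and single on the right.

Now the molecules. The reactant is a four-membered carbon ring carrying a methyl sulfoxide group and, on the ring carbon across from that group, two cyano groups. S9 carries the methyl group, O1 and C6, and its configuration is drawn as defined. C6 bears one hydrogen and is bonded to C4 and to an unlabelled ring methylene. C4 holds H4 and one further hydrogen, and its other ring neighbour is the carbon with the two cyano groups. The products are methanesulfenic acid, in which S9 bears the methyl group and O1 bears the former H4, and a cyclobutene with two cyano groups on the ring carbon next to C4.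

The level is B3LYP-D3(BJ)/def2-SVP throughout, and the kind of energy is electronic; nothing was optimised in a solvent model: the gas-phase geometries are kept, and the energy in such a model is computed on them as they are; each barrier stands above the reactant at its lowest located minimum.

This step has a barrier of 26.6 kcal/mol in the gas phase and one of 27.5 kcal/mol in a conductor-like polarizable continuum model of toluene; that makes a shift of +0.9 kcal/mol.

Across the 127 steps counted in this class, this change of medium moves the barrier by +1.1 kcal/mol in the median; +0.4 kcal/mol to +1.6 kcal/mol covers eight of ten steps; this step, itself not counted, lies within that span.

Should a further step of the class come up, to get the barrier in the conductor-like model of toluene, add 1.1 kcal/mol to the one in the gas phase; the margin on that is 0.7 kcal/mol (so far does the span reach from its median); the margin is as wide as the shift scatters in the class and says nothing of a model's accuracy; the margin of this class is larger than half of its median shift (0.7 kcal/mol against 1.1 kcal/mol): in eight of ten counted steps the barrier shifts the same way, by +0.4 kcal/mol at one end and +1.6 kcal/mol at the other, so the class gives the direction and not the size.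

Taking this step as the case, 26.6 kcal/mol plus 1.1 kcal/mol is 27.7 kcal/mol; the barrier computed in the conductor-like model of toluene is 27.5 kcal/mol, a distance of 0.2 kcal/mol, inside the margin; without the 1.1 kcal/mol of the rule the gap is 0.9 kcal/mol. A basis as small as def2-SVP describes oxidised sulfur poorly. B3LYP-D3(BJ)/def2-SVP puts this step's gas-phase barrier too low: on the same geometries ωB97M-V/def2-TZVP gives 38.2 kcal/mol.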